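`C[C@@H](c1cccc([N+](=O)[O-])c1)[CH:3]=[O+:2][BH3-:9]`

What are the two sides of the step below, and which bonds between its named atoms are new and which are gone? On the reactant side, C3 carries one hydrogen and a stereogenic carbon, and that neighbouring carbon bears a methyl group, a hydrogen and a phenyl ring with a nitro group in the meta position. O2 is doubly bonded to C3 and singly bonded to B9, and B9 carries three hydrogens, H9 among them. The reaction as drawn is `C[C@@H](c1cccc([N+](=O)[O-])c1)[CH:3]=[O+:2][BH3-:9]>>C[C@@H](c1cccc([N+](=O)[O-])c1)[CH2:3][O:2][BH2:9]`. The step drawn here, read from left to right, is a hydride shift from boron to carbon in the Lewis adduct of a borane and a carbonyl compound. The molecule on the left is the adduct of an aldehyde, with C3 as its carbonyl carbon, and of borane, with a formal positive charge on O2 and a formal negative charge on B9. The molecule on the right is an alkoxyborane, in which neither O2 nor B9 bears a formal charge. H9 passes from B9 to C3: the H9-C3 bond is new on the product side, and the B9-H9 bond is gone. C3-O2 drops to a single bond. On the product side C3 is a methylene carbon, and B9 carries two hydrogens and O2.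

The comparison is of electronic energies in the gas phase; one set of geometries, optimised at B3LYP-D3(BJ)/def2-SVP, serves both levels; by reaction energy is meant the difference between the reactant and the product, each at its lowest located minimum. From M06-2X/def2-TZVP to ωB97M-V/def2-TZVP this step's reaction energy goes from -42.8 kcal/mol to -40.2 kcal/mol: a shift of +2.6 kcal/mol. Within the class, over 253 counted steps, shifts run from +1.8 kcal/mol to +2.6 kcal/mol in eight cases of ten, with a median of +2.2 kcal/mol; among those counted, this step lies at the upper end of that span. With a further step of this class in hand, the class's rule gives its reaction energy at ωB97M-V/def2-TZVP as the one at M06-2X/def2-TZVP plus 2.2 kcal/mol, with a margin of 0.4 kcal/mol (how far the span above reaches from its median); that margin is on the change of level alone. Worked on this step, -42.8 kcal/mol plus 2.2 kcal/mol makes -40.6 kcal/mol, against -40.2 kcal/mol at ωB97M-V/def2-TZVP, a gap of 0.4 kcal/mol, inside the margin.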